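The step joins two molecules, `[CH2:3]=[N+:5]=[N-:6]` and `C/[CH:1]=[CH:9]/[N+](=O)[O-]`. In the first, the methylene carbon C3 is bonded to N5, which carries the formal positive charge, and N5 is bonded to the terminal N6, which carries the negative one. In the second, C1 bears a methyl group and C9 bears the nitro group. The product `C[C@@H]1N=NC[C@H]1[N+](=O)[O-]` is a ring of five atoms in which methyl and nitro sit on neighbouring carbons.

Which bonds have to change? C3-C9 forms and N6-C1 forms, and C9-C1 and C3-N5 each drop to a single bond. The methylene carbon thus ends up next to the nitro-bearing carbon, and the terminal nitrogen next to the methyl-bearing one.

How high should the climb be? The forecaster reasoned that the filled orbital of the three-atom partner, weighted toward C3, would donate into the empty orbital of the alkene. It reasoned that this empty orbital should be weighted toward C1, so the natural pairing would be the opposite of the one drawn. The forecaster expected the methyl group to cost a little reactivity as well. It still expected the nitro group to keep the alkene reactive enough for a middling climb.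

What of the energy released? The forecaster argued that two pi bonds would be exchanged for two sigma bonds, which should pay off handsomely. It expected the ring, the lost delocalisation of the three-atom partner and the lost conjugation of the nitro group to take back only a part.

Now a convention is needed: what follows is electronic energy at ωB97M-V/def2-TZVP on geometries from B3LYP-D3(BJ)/def2-SVP in the gas phase wherever nothing else is named, with each barrier counted from the separated molecules. For the saddle point the calculation finds a barrier of 12.9 kcal/mol in electronic energy above the separated molecules at ωB97M-V/def2-TZVP//B3LYP-D3(BJ)/def2-SVP in the gas phase. On this height, the blind forecast of 16.0 kcal/mol for the barrier in electronic energy above the separated molecules at ωB97M-V/def2-TZVP//B3LYP-D3(BJ)/def2-SVP in the gas phase lies 3.1 kcal/mol over the calculated value.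

The energy between the two sides is a reaction energy in electronic energy between the separate, relaxed molecules of the two sides at ωB97M-V/def2-TZVP//B3LYP-D3(BJ)/def2-SVP in the gas phase that comes to -38.8 kcal/mol. The blind forecast of -37.0 kcal/mol for the reaction energy in electronic energy between the separate, relaxed molecules of the two sides at ωB97M-V/def2-TZVP//B3LYP-D3(BJ)/def2-SVP in the gas phase lies 1.8 kcal/mol over the calculated value and counts as a hit.

What else can the same saddle point be quoted as? Zero-point energy is the vibrational energy that a molecule keeps even in its lowest state. With it included, the computed height is a barrier of 15.1 kcal/mol in electronic energy with zero-point energy above the separated molecules at ωB97M-V/def2-TZVP//B3LYP-D3(BJ)/def2-SVP in the gas phase. The thermal terms come next: going from electronic energy to enthalpy at B3LYP-D3(BJ)/def2-SVP in the gas phase raises the barrier, counted from the separated molecules, by 1.1 kcal/mol.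

Then comes free energy, where going from electronic energy to free energy (harmonic, 1 atm) at B3LYP-D3(BJ)/def2-SVP in the gas phase raises the barrier, counted from the separated molecules, by 13.8 kcal/mol. With the low modes handled differently, the result is a barrier of 27.0 kcal/mol in free energy (low modes after Grimme, 1 atm) above the separated molecules at ωB97M-V/def2-TZVP//B3LYP-D3(BJ)/def2-SVP in the gas phase.

Which standard state is meant? Referred to the other one, the harmonic treatment yields a barrier of 24.8 kcal/mol in free energy (harmonic, 1 M) above the separated molecules at ωB97M-V/def2-TZVP//B3LYP-D3(BJ)/def2-SVP in the gas phase.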